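On the left of `COC(=O)[C@H:8]([F:3])[CH2:4][SiH3:9]>>COC(=O)[CH:8]=[CH2:4].[F:3][SiH3:9]`, C8 carries fluorine F3, one hydrogen and a methyl ester group, and the neighbouring methylene carbon C4 carries the silyl group, whose silicon Si9 bears three hydrogens. As drawn, from left to right, this step is a four-centre beta-elimination of a 2-substituted ethylsilane. The right side holds two separate molecules: methyl acrylate, `[CH2:4]=[CH:8]C(=O)OC`, and fluorosilane, `[F:3][SiH3:9]`, in which silicon bears fluorine and three hydrogens. In methyl acrylate, C4 is the terminal methylene carbon of the alkene, and C8 is the alkene carbon that carries the ester group and one hydrogen. The new bond on the product side is Si9-F3, and the bonds C8-F3 and Si9-C4 are gone. C4-C8 rises to a double bond. The stereocentre drawn at C8 is absent on the product side. The energies are electronic, in the gas phase; each reaction energy is taken between the separate, relaxed molecules of the two sides; the geometries come from B3LYP-D3(BJ)/def2-SVP and stay the same at both levels. The reaction energy of this step is -18.2 kcal/mol at M06-2X/def2-TZVP, -16.6 kcal/mol at ωB97M-V/def2-TZVP; that is a shift of +1.6 kcal/mol. Within the class, over 158 counted steps, the median shift is +1.1 kcal/mol, with eight of ten between +0.2 kcal/mol and +2.1 kcal/mol; this step is among those counted and lies inside that span. On a further step of the class, add 1.1 kcal/mol to its reaction energy at M06-2X/def2-TZVP to estimate the one at ωB97M-V/def2-TZVP, with a margin of 1.0 kcal/mol (how far the span above reaches from its median); that margin is on the change of level alone. On this step: -18.2 kcal/mol plus 1.1 kcal/mol gives -17.1 kcal/mol, where ωB97M-V/def2-TZVP gives -16.6 kcal/mol, 0.5 kcal/mol away, inside the margin.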